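`C[c:7]1[n:1][n:11][cH:6][n:10][n:2]1.[CH:5]#[CH:4]>>C[C@@:7]12[N:1]=[N:11][C@@H:6]([N:10]=[N:2]1)[CH:4]=[CH:5]2`

`C[c:7]1[n:1][n:11][cH:6][n:10][n:2]1.C[Si](C)(C)C[C:4]#[CH:5]>>C[Si](C)(C)C[C:4]1=[CH:5][C@@:7]2(C)[N:1]=[N:11][C@@H:6]1[N:10]=[N:2]2`

Read from left to right, both reactions drawn here are of one class: each is a Diels-Alder reaction of an azine with an alkyne.

Both reactions use the same azine, a six-membered ring of four nitrogens and two carbons. In that ring C7 carries a methyl group and C6 a hydrogen, and the two carbons are linked through the pair N1 and N11 on one side and the pair N2 and N10 on the other. The partner is a terminal alkyne, with C5 and C4 joined by a triple bond and a hydrogen on C5 in both cases. The one change is on C4. The hydrogen member has a hydrogen there, and the (trimethylsilyl)methyl member has a methylene carrying a silicon with three methyl groups. That group stands directly on a reacting atom. Two bonds form in each reaction, C7-C5 and C6-C4, and none breaks outright. C5-C4 becomes a double bond. C7-N1, C7-N2, N11-C6 and N10-C6 drop to single bonds, while N1-N11 and N2-N10 rise to double bonds. Each product is a bicycle with C7 and C6 as bridgeheads, linked by three bridges of two atoms, each bridge a double bond: N1-N11, N2-N10 and C4-C5. The methyl group stays on C7.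

Which barrier is the lower is said only for gaps over 1.0 kcal/mol; one set of geometries, from the gas phase, serves both media; the zero of both barriers is the separated molecules; electronic energy and the level B3LYP-D3(BJ)/def2-SVP apply to every barrier here.

The barriers in the gas phase are 14.2 kcal/mol for the hydrogen member and 11.4 kcal/mol for the (trimethylsilyl)methyl member; the (trimethylsilyl)methyl member's is the lower by 2.8 kcal/mol.

In a conductor-like polarizable continuum model of toluene the barrier is 14.2 kcal/mol for the hydrogen member and 12.0 kcal/mol for the (trimethylsilyl)methyl member: the two lie 2.2 kcal/mol apart, and the (trimethylsilyl)methyl member has the lower barrier.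

Going from the gas phase to the conductor-like model of toluene, the barrier of the hydrogen member moves by 0.0 kcal/mol, that of the (trimethylsilyl)methyl member by +0.6 kcal/mol; the (trimethylsilyl)methyl member's barrier less the hydrogen member's makes a gap of -2.8 kcal/mol before the change and of -2.2 kcal/mol after, a move of 0.6 kcal/mol.

With 100 pairs of 84 reactions of this class counted, a barrier's move has a median size of 0.2 kcal/mol, a gap's move one of 0.2 kcal/mol, and eight of ten gaps move by no more than 0.5 kcal/mol; taken over the 46 pairs whose gap is called in the gas phase: the same order in the conductor-like model of toluene in 38, the other order in none, too close to call in 8; this pair is among those counted.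

For a further pair of this class, the gap in the conductor-like model of toluene is usually found within 0.5 kcal/mol of the gap in the gas phase; a barrier's own median move, 0.2 kcal/mol, does not exceed a gap's 0.2 kcal/mol; these numbers leave aside how near the continuum model comes to the truth.

This pair's gap moves by 0.6 kcal/mol, beyond the allowance of 0.5 kcal/mol; and the order stands: the lower barrier is the (trimethylsilyl)methyl member's in the gas phase and in the conductor-like model of toluene.

How often such an estimate holds was counted on some computed cases of the class; for further cases it may hold less often.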